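`C/[CH:7]=[CH:1]\Cl.C1CC1[C:3](=[O:6])[O:2][OH:8]`

Start with what is drawn. The alkene carbons are C7, which carries a methyl group, and C1, which carries a chlorine. The other partner is a peracid: a cyclopropyl group sits on C3, and C3 also holds the carbonyl oxygen O6 and the peroxy oxygen O2. O2 is joined to the end oxygen O8, and O8 carries H8. The reaction as drawn is `C/[CH:7]=[CH:1]\Cl.C1CC1[C:3](=[O:6])[O:2][OH:8]>>C[C@@H:7]1[C@H:1](Cl)[O:8]1.C1CC1[C:3]([OH:6])=[O:2]`. As drawn, from left to right, this step is an epoxidation of an alkene by a peracid (the Prilezhaev reaction). Reading the drawing across, C7-O8 and C1-O8 form, O8-H8 and O8-O2 break, and H8-O6 forms, so O8 bridges C7 and C1 in the product.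

The forecaster reasoned that a weak oxygen-oxygen bond and a carbon-carbon pi bond would give way to two strong carbon-oxygen bonds, so the step should be strongly downhill. The forecaster judged that the chlorine on C1 would deplete the pi bond and slow the oxygen transfer. The methyl group on C7 was expected to help a little, but the forecaster thought the chlorine would outweigh it. The barrier should then stand somewhat above that of a simple dialkyl alkene.

Now the height of the climb. Unless something else is named, an energy here is an electronic energy at ωB97M-V/def2-TZVP on geometries from B3LYP-D3(BJ)/def2-SVP in the gas phase and a barrier is counted from the separated molecules. The oxygen transfer faces a barrier of 27.0 kcal/mol in electronic energy above the separated molecules at ωB97M-V/def2-TZVP//B3LYP-D3(BJ)/def2-SVP in the gas phase. The blind forecast of 19.0 kcal/mol for the barrier in electronic energy above the separated molecules at ωB97M-V/def2-TZVP//B3LYP-D3(BJ)/def2-SVP in the gas phase proved 8.0 kcal/mol too low.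

Other kinds of energy can be read at the same saddle point. Zero-point energy is the vibrational energy that a molecule keeps even at absolute zero. With it included, the step faces a barrier of 26.9 kcal/mol in electronic energy with zero-point energy above the separated molecules at ωB97M-V/def2-TZVP//B3LYP-D3(BJ)/def2-SVP in the gas phase. Enthalpy comes next, with a barrier of 26.8 kcal/mol in enthalpy above the separated molecules at ωB97M-V/def2-TZVP//B3LYP-D3(BJ)/def2-SVP in the gas phase. Free energy is the next kind, with a barrier of 38.3 kcal/mol in free energy (harmonic, 1 atm) above the separated molecules at ωB97M-V/def2-TZVP//B3LYP-D3(BJ)/def2-SVP in the gas phase. At B3LYP-D3(BJ)/def2-SVP in the gas phase, free energy (harmonic, 1 atm) in place of electronic energy raises the barrier, counted from the separated molecules, by 11.3 kcal/mol. Treating the low modes differently brings a barrier of 39.5 kcal/mol in free energy (low modes after Grimme, 1 atm) above the separated molecules at ωB97M-V/def2-TZVP//B3LYP-D3(BJ)/def2-SVP in the gas phase. The change of standard state brings a barrier of 36.4 kcal/mol in free energy (harmonic, 1 M) above the separated molecules at ωB97M-V/def2-TZVP//B3LYP-D3(BJ)/def2-SVP in the gas phase; the same change with the Grimme treatment brings a barrier of 37.6 kcal/mol in free energy (low modes after Grimme, 1 M) above the separated molecules at ωB97M-V/def2-TZVP//B3LYP-D3(BJ)/def2-SVP in the gas phase.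

All of these count from the separated molecules. The two partners can also sit together as a complex at the reactant end of the path, and that gives a second starting point. From that minimum the step faces a barrier of 30.5 kcal/mol in electronic energy above the complex of the two partners at ωB97M-V/def2-TZVP//B3LYP-D3(BJ)/def2-SVP in the gas phase. The free-energy figure from the same start is a barrier of 33.3 kcal/mol in free energy (harmonic, 1 atm) above the complex of the two partners at ωB97M-V/def2-TZVP//B3LYP-D3(BJ)/def2-SVP in the gas phase. Counted from the complex of the two partners the barrier in electronic energy at B3LYP-D3(BJ)/def2-SVP in the gas phase is 5.4 kcal/mol higher than counted from the separated molecules. Keep basis-set superposition in mind: with a double-zeta basis, partners that sit close use each other's basis functions, so the complex and the saddle point both come out a few kcal/mol too low relative to the separated molecules.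

Last comes where the step leads. The step has a reaction energy that comes to -54.3 kcal/mol in electronic energy between the minima at the two ends of the path at ωB97M-V/def2-TZVP//B3LYP-D3(BJ)/def2-SVP in the gas phase. It also has a reaction energy that comes to -54.5 kcal/mol in electronic energy between the minima at the two ends of the path at B3LYP-D3(BJ)/def2-SVP in the gas phase. The molecules on their own show a reaction energy that comes to -50.8 kcal/mol in electronic energy between the separate, relaxed molecules of the two sides at ωB97M-V/def2-TZVP//B3LYP-D3(BJ)/def2-SVP in the gas phase. The blind forecast of -50.0 kcal/mol for the reaction energy in electronic energy between the separate, relaxed molecules of the two sides at ωB97M-V/def2-TZVP//B3LYP-D3(BJ)/def2-SVP in the gas phase proved 0.8 kcal/mol too high, which counts as a hit.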